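The forecaster reasoned from a drawing alone and thought of activation before anything else. The drawing is this: `FC(F)(F)[C:5](=[CH2:4])/[CH:8]=[CH:2]/CCC/[CH:1]=[CH:6]/F>>FC(F)(F)[C:5]1=[CH:8][C@H:2]2CCC[C@@H:1]2[C@@H:6](F)[CH2:4]1`. As drawn, from left to right, this step is an intramolecular Diels-Alder reaction. What can be read off it with certainty? C5 carries the trifluoromethyl group and the methylene end C4, C6 carries the fluorine, and a three-carbon tether joins C2 to C1. Two bonds form, C4-C6 and C2-C1. C5-C8 rises to a double bond, while C4-C5, C8-C2 and C6-C1 each drop to a single bond. The product as drawn holds a five-membered ring fused to a six-membered ring.

How high should the climb be? The forecaster reasoned that neither reacting unit was well activated. It expected the trifluoromethyl group to pull down the frontier orbitals of the unit C4, C5, C8, C2. It expected the lone fluorine to enrich C1 slightly. The forecaster judged that such weak polarization would leave the barrier close to that of an unactivated thermal case, and it expected the tether to bring that figure down a little.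

How should the two new bonds compare? The forecaster reasoned that the tether would draw C1 toward C2, so C2-C1 should be the shorter and more advanced bond. It expected C4-C6 to be the longer one for two reasons: its distance from the tether and a supposed resistance of the fluorine-bearing C6 to pyramidalization, though this second reason is mistaken, since fluorine tends to make the carbon that bears it easier to pyramidalize. And where on the path should the saddle point lie? The forecaster pictured both distances as typical of bonds partway formed, and it concluded that the transition state would be central.

Those are expectations, and each now needs a number to answer it. Before any energy, its ground has to be fixed: unless the sentence names something else, read every energy as electronic energy at B3LYP-D3(BJ)/def2-TZVP on geometries from B3LYP-D3(BJ)/def2-SVP in the gas phase and every barrier as measured from the reactant at its lowest located minimum. How high, then, is the climb? The calculation arrives at a barrier of 27.4 kcal/mol in electronic energy above the reactant at its lowest located minimum at B3LYP-D3(BJ)/def2-TZVP//B3LYP-D3(BJ)/def2-SVP in the gas phase. The blind forecast of 27.0 kcal/mol for the barrier in electronic energy above the reactant at its lowest located minimum at B3LYP-D3(BJ)/def2-TZVP//B3LYP-D3(BJ)/def2-SVP in the gas phase came out 0.4 kcal/mol too low, which counts as a hit.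

How does the energy stand at the end of the step? The balance comes to a reaction energy that comes to -31.6 kcal/mol in electronic energy between the reactant and the product, each at its lowest located minimum at B3LYP-D3(BJ)/def2-TZVP//B3LYP-D3(BJ)/def2-SVP in the gas phase. Is the stationary point at the top a genuine saddle? The optimised structure has a single imaginary frequency of 512i cm-1. Does the path pause anywhere on the way? Along the path the bonds change in one stage.

Next come the distances, one bond at a time. The computed transition state has C4-C6 measuring 2.22 Å at the transition state. The forecast of 2.35 Å for C4-C6 came out 0.13 Å too long, which counts as a hit. On the tether side, the same geometry has C2-C1 measuring 2.26 Å. The forecast of 2.15 Å for C2-C1 came out 0.11 Å too short, which counts as a hit. Set directly against each other, C2-C1 at the transition state, 2.26 Å, is longer than C4-C6, 2.22 Å. What scale do these distances need? The path closes with C4-C6 measuring 1.53 Å at the product end of the path and C2-C1 measuring 1.53 Å.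

Which bond carries the motion across the saddle? C4-C6 makes up 64% of the stretching of the two forming bonds in the imaginary mode, and C2-C1 makes up 36% of the stretching of the two forming bonds in the imaginary mode.

Distances alone leave open how far the electrons have moved, and another measure is needed for that: bond orders are Wiberg bond orders in the IAO basis and charges are IAO charges, at B3LYP-D3(BJ)/def2-SVP. The forming bonds show C4-C6 with a bond order of 0.36 at the transition state and C2-C1 with a bond order of 0.32. The four-carbon unit shows C5-C8 with a bond order of 1.32, C4-C5 with a bond order of 1.49 and C8-C2 with a bond order of 1.51. The fluorine-bearing unit shows C6-C1 with a bond order of 1.49.

What do these orders come to as progress? C4-C6 stands at 36% of its change in bond order, and C2-C1 stands at 33% of its change in bond order. Read by that measure, C4-C6 and C2-C1 are about equally far along at the transition state. The two forming bonds have made 34% of their change in bond order on average at the transition state. The blind forecast that the transition state would be central does not hold: this is an early transition state. B3LYP-D3(BJ)/def2-TZVP puts this step's reaction energy too high: on the same geometries ωB97M-V/def2-TZVP gives -40.8 kcal/mol.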